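In `CCC(=O)[N-:8][N+:5](C)=[CH2:7].CC(=O)O[CH:3]=[CH2:2]>>CCC(=O)[N:8]1[N:5](C)[CH2:7][C@H:3](OC(C)=O)[CH2:2]1`, a propanoyl group sits on N8, which carries the formal negative charge, and a methyl group sits on the neighbouring N5, which carries the formal positive charge and is double-bonded to the methylene carbon C7. On the alkene partner, an acetoxy group sits on C3, and C2 is a bare methylene end. As drawn, from left to right, this step is a 1,3-dipolar cycloaddition of an azomethine imine to an alkene. Two bonds form: C7 must bond to the acetoxy-bearing C3, and N8 must bond to C2. C7-N5 drops to a single bond, and C3-C2 drops to a single bond. The product holds a five-membered ring of N8, N5, C7, C3 and C2, with the propanoyl group still on N8, the methyl group on N5 and the acetoxy group on C3.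

The saddle point, which has the exo shape, and the minima on both sides were optimised at B3LYP-D3(BJ)/def2-SVP. Every further level below is a single point on those optimised geometries. How high is the barrier at each level, what reaction energy comes with it, and how far do the numbers differ from one level to another? The setting, unless another is named: electronic energy, B3LYP-D3(BJ)/def2-SVP, the gas phase, with a barrier measured from the separated molecules. The optimisation's own level yields a barrier of 6.0 kcal/mol above the separated molecules, in electronic energy at B3LYP-D3(BJ)/def2-SVP in the gas phase. The step comes with a -48.4 kcal/mol reaction energy between the separate, relaxed molecules of the two sides, in electronic energy at B3LYP-D3(BJ)/def2-SVP in the gas phase.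

The basis set stays in place and the dispersion term is left out in B3LYP/def2-SVP. This single point returns a barrier of 15.8 kcal/mol above the separated molecules, in electronic energy at B3LYP/def2-SVP//B3LYP-D3(BJ)/def2-SVP in the gas phase. For the step as a whole, the calculation has a -40.2 kcal/mol reaction energy between the separate, relaxed molecules of the two sides, in electronic energy at B3LYP/def2-SVP//B3LYP-D3(BJ)/def2-SVP in the gas phase. Put as a shift, at B3LYP-D3(BJ)/def2-SVP, in electronic energy, the D3(BJ) dispersion term lowers the barrier, counted from the separated molecules, by 9.8 kcal/mol.

Next comes M06-2X/6-311+G(d,p), a single point with another functional and another basis set. The computed saddle point here lies at a barrier of 9.1 kcal/mol above the separated molecules, in electronic energy at M06-2X/6-311+G(d,p)//B3LYP-D3(BJ)/def2-SVP in the gas phase. The two sides of the step are separated by a -50.8 kcal/mol reaction energy between the separate, relaxed molecules of the two sides, in electronic energy at M06-2X/6-311+G(d,p)//B3LYP-D3(BJ)/def2-SVP in the gas phase. Set against B3LYP-D3(BJ)/def2-SVP, M06-2X/6-311+G(d,p)//B3LYP-D3(BJ)/def2-SVP raises the barrier, counted from the separated molecules, by 3.1 kcal/mol; both barriers are in electronic energy in the gas phase.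

The remaining single point is PBE0-D3(BJ)/def2-TZVP. Its result for the saddle point is a barrier of 7.8 kcal/mol above the separated molecules, in electronic energy at PBE0-D3(BJ)/def2-TZVP//B3LYP-D3(BJ)/def2-SVP in the gas phase. The step carries a -50.8 kcal/mol reaction energy between the separate, relaxed molecules of the two sides, in electronic energy at PBE0-D3(BJ)/def2-TZVP//B3LYP-D3(BJ)/def2-SVP in the gas phase. Set against B3LYP-D3(BJ)/def2-SVP, PBE0-D3(BJ)/def2-TZVP//B3LYP-D3(BJ)/def2-SVP raises the barrier, counted from the separated molecules, by 1.8 kcal/mol; both barriers are in electronic energy in the gas phase.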